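`C[C:3]#[N+:1][S-:4].C/[CH:8]=[N:5]/c1ccc([N+](=O)[O-])cc1`

The imine is the same in both reactions: `C/[CH:8]=[N:5]/c1ccc([N+](=O)[O-])cc1`. N5 carries the para-nitrophenyl ring, and C8 carries a hydrogen and a methyl group. The three-atom chain that adds across this imine is also the same in both, running from C3 through N1 to S4, with a formal plus charge on N1 and a formal minus charge on S4. Drawn with atom labels for the methyl member, the reaction is `C[C:3]#[N+:1][S-:4].C/[CH:8]=[N:5]/c1ccc([N+](=O)[O-])cc1>>C[C:3]1=[N:1][S:4][C@H:8](C)[N:5]1c1ccc([N+](=O)[O-])cc1`. Two bonds form, C3-N5 and S4-C8, while C3-N1 drops from a triple to a double bond and N5-C8 drops to a single bond. The product has a five-membered ring.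

One thing changes, the group on C3. The methyl member starts from `C[C:3]#[N+:1][S-:4]`, and the cyanomethyl member starts from `N#CC[C:3]#[N+:1][S-:4]`, where a methylene links a cyano group to C3. The change therefore sits directly on an atom that receives a new bond, while S4 stands at the other end of the chain. What does this swap do to the barrier? What charge sits on C3 and on N5 as they bond? Do the two new bonds come along evenly? Where does each reaction end?

Energies need a common footing: the level is ωB97M-V/def2-TZVP//B3LYP-D3(BJ)/def2-SVP in the gas phase, the energies are given in electronic energy and a barrier is counted from the separated molecules, unless something else is named. On that footing, going from the cyanomethyl member to the methyl member raises the barrier in electronic energy above the separated molecules at ωB97M-V/def2-TZVP//B3LYP-D3(BJ)/def2-SVP in the gas phase by 2.1 kcal/mol, from 0.1 kcal/mol to 2.2 kcal/mol.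

Now to the transition states, where by bond order is meant the Wiberg bond order in the IAO basis, by charge the IAO charge, at B3LYP-D3(BJ)/def2-SVP. The varied group stands on C3, and that atom comes next. The charge on C3 at the transition state of the cyanomethyl member, 0.16 e, is more negative than that at the transition state of the methyl member, 0.19 e. Its bonding partner in the imine is the other end of C3-N5, and the cyanomethyl member has N5 with a charge of -0.25 e at the transition state of the cyanomethyl member, while the methyl member has N5 with a charge of -0.27 e at the transition state of the methyl member.

How far have the new bonds come, and what has happened at the S4 end of the chain? The two members are about the same in the mean share of their change in bond order that the two forming bonds have made, the charge on S4 and the charge on C8, all at the transition state. Within the methyl member, S4-C8 and C3-N5 are about equally far along at the transition state of the methyl member. How evenly do the two members change their bonds? The synchronicity at the transition state of the methyl member, 0.99, is larger than that at the transition state of the cyanomethyl member, 0.89. As for the place of the saddle point along the path, the transition state is early in both members.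

The ring products come next. The reaction energy in electronic energy between the separate, relaxed molecules of the two sides at ωB97M-V/def2-TZVP//B3LYP-D3(BJ)/def2-SVP in the gas phase for the cyanomethyl member, -50.2 kcal/mol, is lower than that for the methyl member, -43.0 kcal/mol.

The method behind the geometries has its own pair of barriers: the barrier in electronic energy above the separated molecules at B3LYP-D3(BJ)/def2-SVP in the gas phase for the cyanomethyl member, -4.2 kcal/mol, is lower than that for the methyl member, -1.9 kcal/mol.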